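At the reactant end of the path, the case under review consists of two separate molecules: the six-membered ring `O=c1cccco1` and the alkene `C=CC(F)(F)F`. With labels on the reacting atoms, the step as drawn is `O=c1o[cH:1][cH:8][cH:6][cH:4]1.FC(F)(F)[CH:5]=[CH2:3]>>O=C1O[C@@H:1]2[CH:8]=[CH:6][C@H:4]1[CH2:3][C@@H:5]2C(F)(F)F`. The step drawn here, read from left to right, is a Diels-Alder reaction of a 2-pyrone with an alkene.

In the ring, C1 is the carbon bonded to the ring oxygen, C4 is the carbon bonded to the carbonyl carbon, and C8 and C6 link the two. In the alkene, C5 carries the trifluoromethyl group and C3 is the methylene end. Two new bonds are drawn, C4-C3 and C1-C5, so the methylene end goes to the ring carbon next to the carbonyl carbon, and the carbon with the trifluoromethyl group goes to the ring carbon next to the ring oxygen. Within the drawing, C3-C5 drops to a single bond, C8-C1 drops to a single bond, C4-C6 drops to a single bond, and C6-C8 rises to a double bond. In the product `O=C1O[C@@H:1]2[CH:8]=[CH:6][C@H:4]1[CH2:3][C@@H:5]2C(F)(F)F`, three bridges of two atoms each link C1 and C4: the ring oxygen with the carbonyl carbon, C8 with C6, and C5 with C3. As drawn, that product has three stereocentres, C1, C4 and C5. No bond to the ring oxygen or the carbonyl carbon is drawn as forming or breaking.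

What follows is electronic energy at B3LYP-D3(BJ)/def2-SVP in the gas phase, with each barrier counted from the complex of the two partners, wherever nothing else is named. Bond orders are Wiberg bond orders in the IAO basis. The atoms to watch along the path are the pairs C4 with C3 and C1 with C5. 5% into the stretch of the path in which the bonds change, the electronic energy at B3LYP-D3(BJ)/def2-SVP in the gas phase stands at 10.3 kcal/mol above the complex of the two partners; C4-C3 is 2.64 Å long (bond order 0.06), C1-C5 is 2.67 Å long (0.05).

How high is the climb? It comes out as a barrier of 22.1 kcal/mol at B3LYP-D3(BJ)/def2-SVP in the gas phase, in electronic energy, above the complex of the two partners. Beside it stands a barrier of 25.4 kcal/mol at ωB97M-V/def2-TZVP//B3LYP-D3(BJ)/def2-SVP in the gas phase, in electronic energy, above the complex of the two partners.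

Where does the transition state lie? 48% of the stretch of the path in which the bonds change lies before the transition state. How far have the two forming bonds come at the transition state? At the transition state the two forming bonds stand, on average, at 39% of their change in bond order; under 40% counts as early and over 60% as late, so it is early; the per cent of the stretch measures something else, the place on the way.

Do C4-C3 and C1-C5 change together, or one after the other? Along the path C4-C3 and C1-C5 change together. In the calculation, the path has a single stage.

The bonds to read on the descent are again C4-C3 and C1-C5. 97% into the stretch of the path in which the bonds change, the electronic energy at B3LYP-D3(BJ)/def2-SVP in the gas phase stands at 11.4 kcal/mol below the complex of the two partners; C4-C3 is 1.69 Å long (bond order 0.91), C1-C5 is 1.70 Å long (0.90). From the point at 97% of that stretch the energy has 10.7 kcal/mol yet to fall to the minimum at the product end of the path. For the whole step the calculation finds a -22.1 kcal/mol reaction energy at B3LYP-D3(BJ)/def2-SVP in the gas phase, in electronic energy, between the minima at the two ends of the path.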